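Notes to self on the carbamoyl shift in `NC(=O)ONC(=O)O`. The forecaster could see the two drawn structures, the list of bonds that change, and the question asked. It could see no energy, no length and no bond order from the calculation.

What the drawing says. The labelled reaction is `N[C:6](=O)[O:8]N[C:1](O)=[O:4]>>N[C:6](=O)[O:4][C:1]1(O)N[O:8]1`. In the reactant the carbamoyl carbon C6 hangs on O8, and O8 is bonded to the nitrogen that also carries the acid carbon C1. O4 is the carbonyl oxygen on C1. Going to `N[C:6](=O)[O:4][C:1]1(O)N[O:8]1`, C6-O8 breaks, C6-O4 forms, C1-O8 forms, and C1-O4 drops to a single bond. So the carbamoyl group moves from one oxygen to the other, and C1, the nitrogen and O8 end up in a three-membered ring, with C1 still carrying its hydroxyl group. The reacting atoms C1, O4, C6 and O8 close a ring of four atoms at the saddle point.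

Now the forecast. The forecaster reasoned that building a small ring of carbon, nitrogen and oxygen would be costly. It reasoned that the ring closure would destroy the conjugation of the acid carbonyl group, since a planar carbon would become a tetrahedral one. The forecaster judged that the carbamoyl carbon should be a reluctant electrophile, being stabilised by its amide nitrogen. It thought that a carbonyl oxygen would be a weaker nucleophile than a free hydroxyl group. From these points the forecaster expected a very high barrier. The forecaster also assumed that the product would lie well above the reactant, so that the transition state should look like the product and come late. It expected the bond from C6 to the departing oxygen to be stretched a good way, and it expected the new bond from that oxygen to C1 to be fairly well developed already.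

On to the computed geometry, bond by bond. C6-O8 starts from a C6-O8 distance of 1.39 Å at the reactant end of the path. The optimised saddle point has a C6-O8 distance of 2.03 Å at the transition state. The forecast of 2.00 Å for C6-O8 is 0.03 Å shorter than the calculated value and counts as a hit. The ring-closing contact comes next, and the same structure shows a C1-O8 distance of 1.92 Å. For this bond, the forecast of 1.90 Å for C1-O8 is 0.02 Å shorter than the calculated value and counts as a hit. The third bond is the one that receives the carbamoyl group: C6-O4 at the transition state, 1.65 Å, is shorter than C1-O8, 1.92 Å. The vibration that carries the molecule over the top has a single imaginary frequency of 478i cm-1.

How far has each bond come? A convention is needed here: the charges are IAO charges and the bond orders are of Wiberg's kind, in the IAO basis, at B3LYP-D3(BJ)/def2-SVP. On the breaking side, C6-O8 has made 70% of its change in bond order at the transition state. For the two forming bonds, C6-O4 has made 56% of its change in bond order, and C1-O8 has made 27% of its change in bond order. As an overall figure, the three forming and breaking bonds have made 51% of their change in bond order on average. Regarding the place of the saddle point on the path: the blind forecast that the transition state would be late does not hold: the saddle point is central. About the course of the path, the path runs in one stage, and along the path C1-O8 lags behind C6-O8.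

Charges at the two oxygens, each against its own starting value. The calculation has O8 with a charge of -0.27 e at the reactant end of the path and O8 with a charge of -0.50 e at the transition state. The other oxygen goes from O4 with a charge of -0.44 e at the reactant end of the path to O4 with a charge of -0.36 e at the transition state.

Energies come at the end. Convention for everything below: the level is ωB97M-V/def2-TZVP//B3LYP-D3(BJ)/def2-SVP in the gas phase and the energies are given in electronic energy, unless something else is named; a barrier is counted from the minimum at the reactant end of the path. The two ends of the path are separated by a reaction energy of 27.4 kcal/mol in electronic energy between the minima at the two ends of the path at ωB97M-V/def2-TZVP//B3LYP-D3(BJ)/def2-SVP in the gas phase. A second functional on the same geometries yields a 69.6 kcal/mol barrier in electronic energy above the minimum at the reactant end of the path at M06-2X/def2-TZVP//B3LYP-D3(BJ)/def2-SVP in the gas phase. The reference number for my notes is a 65.7 kcal/mol barrier in electronic energy above the minimum at the reactant end of the path at ωB97M-V/def2-TZVP//B3LYP-D3(BJ)/def2-SVP in the gas phase. The blind forecast of 50.0 kcal/mol for the barrier in electronic energy above the minimum at the reactant end of the path at ωB97M-V/def2-TZVP//B3LYP-D3(BJ)/def2-SVP in the gas phase lies 15.7 kcal/mol under the calculated value.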